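Let us begin with what the forecaster could see: the drawn structures, the list of bonds that change, and what was being asked. It could see no number of the calculation, neither an energy nor a distance. We put the same drawing on the board: `COc1cccc([CH:6]2[CH:5]=[CH:10][CH2:3][CH:9]=[CH:11]2)c1`, with its six-membered ring. Two saturated ring carbons stand opposite each other, C6 and C3. C6 carries H6 and the aryl ring with its methoxy group, and C3 carries H3. The other four ring carbons are joined in two double bonds, C5-C10 and C9-C11. On the other side of the arrow stand `COc1cccc(-[c:6]2[cH:5][cH:10][cH:3][cH:9][cH:11]2)c1` and `[H][H]`. H6-C6 and C3-H3 break, and H6-H3 forms.

As drawn, from left to right, this step is a loss of dihydrogen from a cyclohexa-1,4-diene to an arene.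

The forecaster reasoned that both carbon-hydrogen bonds would have to stretch before the ring felt any gain from becoming an arene. It expected that need to keep the barrier high. The forecaster thought the aryl group on C6 should spread radical-like character into its ring. It reasoned that the methoxy group should help a little from the meta position. The forecaster concluded that the barrier should fall below that of the bare parent hydrocarbon. For the saddle point, the forecaster pictured both carbon-hydrogen bonds stretched past their normal length. It expected H6-C6 to be the slightly longer of the two, since C6 should part with its hydrogen more readily. The forecaster expected H6-H3 to be short already and still clearly elongated. The forecaster judged the bonds to be partly broken and partly formed at that point, and it concluded that the transition state should be central.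

Now we turn to the calculation, and we need a scale for energies: unless something else is named, an energy here is an electronic energy at ωB97M-V/def2-TZVP on geometries from B3LYP-D3(BJ)/def2-SVP in the gas phase, and a barrier is counted from the reactant at its lowest located minimum. Between the two sides of the step the calculation places a reaction energy of -1.5 kcal/mol in electronic energy between the separate, relaxed molecules of the two sides at ωB97M-V/def2-TZVP//B3LYP-D3(BJ)/def2-SVP in the gas phase. Next we try a continuum around the molecule: going from the gas phase to the SMD (solvation model based on density) continuum model of acetonitrile at B3LYP-D3(BJ)/def2-SVP, in electronic energy, moves the barrier, counted from the reactant at its lowest located minimum, by 0.2 kcal/mol, which counts as about the same. Then a second one: going from the gas phase to the SMD (solvation model based on density) continuum model of toluene at B3LYP-D3(BJ)/def2-SVP, in electronic energy, moves the barrier, counted from the reactant at its lowest located minimum, by 0.1 kcal/mol, which counts as about the same. How high is the climb itself? On the geometries optimised at B3LYP-D3(BJ)/def2-SVP, the saddle point's and those of the minima on both sides, the barrier in electronic energy above the reactant at its lowest located minimum in the gas phase comes to 45.4 kcal/mol at B3LYP-D3(BJ)/def2-SVP, 45.7 kcal/mol at B3LYP-D3(BJ)/def2-TZVP, 50.7 kcal/mol at ωB97X-D/6-311+G(d,p), 50.2 kcal/mol at ωB97X-D/def2-SVP and 48.9 kcal/mol at ωB97M-V/def2-TZVP. The blind forecast of 40.0 kcal/mol for the barrier in electronic energy above the reactant at its lowest located minimum at ωB97M-V/def2-TZVP//B3LYP-D3(BJ)/def2-SVP in the gas phase lies 8.9 kcal/mol under the calculated value.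

Now to the geometry, taking the carbon-hydrogen bonds in turn. We start from H6-C6 measuring 1.11 Å at the reactant end of the path and C3-H3 measuring 1.11 Å. Moving along the path brings us to H6-C6 measuring 1.50 Å at the transition state. The forecast of 1.48 Å for H6-C6 is 0.02 Å shorter than the calculated value and counts as a hit. Across the ring, C3-H3 at the transition state, 1.46 Å, is shorter than H6-C6, 1.50 Å. The departing molecule of dihydrogen ends with H6-H3 measuring 0.76 Å at the product end of the path, and the path passes through H6-H3 measuring 1.05 Å at the transition state. The forecast of 1.03 Å for H6-H3 is 0.02 Å shorter than the calculated value and counts as a hit.

How far has each bond come at this point? The charges are IAO charges and the bond orders are of Wiberg's kind, in the IAO basis, at B3LYP-D3(BJ)/def2-SVP. On the board go H6-H3 with a bond order of 0.40 at the transition state, H6-C6 with a bond order of 0.46 and C3-H3 with a bond order of 0.49. The ring bonds at C6 come with C6-C5 with a bond order of 1.15 and C6-C11 with a bond order of 1.16. Those at C3 come with C10-C3 with a bond order of 1.17 and C3-C9 with a bond order of 1.17. The two drawn double bonds stand at C5-C10 with a bond order of 1.72 and C9-C11 with a bond order of 1.72. The departing hydrogens carry charge too: we start from H6 with a charge of 0.13 e at the reactant end of the path and H3 with a charge of 0.14 e. Along the path we reach H6 with a charge of 0.03 e at the transition state and H3 with a charge of 0.04 e.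

Now we put it as the progress of each bond: H6-H3 has made 40% of its change in bond order, H6-C6 has made 50% of its change in bond order, and C3-H3 has made 48% of its change in bond order. H6-C6 and C3-H3 are about equally far along at the transition state, and along the path H6-C6 and C3-H3 change together. The path runs in one stage. The three forming and breaking bonds have made 46% of their change in bond order on average at the transition state, and the path comes with a synchronicity of 0.94 at the transition state. The blind forecast that the transition state would be central holds: the transition state is central.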